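Which bonds have to be made and broken in `CC(C)/[CH:2]=[S+:8]/[O-:1].c1csc([CH:5]=[CH2:4])n1>>CC(C)[C@H:2]1[S:8][O:1][CH2:4][C@@H:5]1c1nccs1`?

The step drawn here, read from left to right, is a 1,3-dipolar cycloaddition of a sulfine (a thiocarbonyl oxide) to an alkene.

Two bonds form: C2-C5 and O1-C4. C2-S8 drops to a single bond, and C5-C4 drops to a single bond. S8 and O1 are joined by a single line on both sides of the arrow.

What does the first molecule bring to these changes? In the sulfine `CC(C)/[CH:2]=[S+:8]/[O-:1]`, C2 carries one hydrogen and an isopropyl group and stands doubly bonded to S8. S8 holds the formal positive charge. O1, bonded to S8 and to nothing else, holds the formal negative charge.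

What does the second molecule bring? The alkene `[CH2:4]=[CH:5]c1nccs1` is a vinyl group on a thiazole, a five-membered ring with one sulfur and one nitrogen. C5 carries one hydrogen and the thiazole, attached through the ring carbon that stands between that sulfur and that nitrogen. C4 is the methylene end, with two hydrogens.

Which end of the alkene goes to which end of the sulfine? C2 is joined to C5, the carbon with the thiazole on it. O1 is joined to C4, the methylene end.

What is new in the product `CC(C)[C@H:2]1[S:8][O:1][CH2:4][C@@H:5]1c1nccs1`? It has a saturated five-membered ring of C2, S8, O1, C4 and C5, and it has no formal charges. C2 bears the isopropyl group and one hydrogen, C5 bears the thiazole and one hydrogen, and C4 bears two hydrogens beside O1. C2 and C5 are stereocentres, each with its configuration as drawn.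

Gas phase, electronic energies, barriers from the separated molecules; the geometries come from B3LYP-D3(BJ)/def2-SVP. The transition state computed for this step is the exo one. The barrier of this step: 17.9 kcal/mol at M06-2X/def2-TZVP; 17.9 kcal/mol at ωB97M-V/def2-TZVP; the move, 0.0 kcal/mol. The class's own record, 423 steps computed alike: a median move of +0.3 kcal/mol, eight of ten from -0.3 kcal/mol to +0.8 kcal/mol: this step lies inside that span. Between M06-2X/def2-TZVP and ωB97M-V/def2-TZVP the class's median move is small, +0.3 kcal/mol: on a next step of this class computed alike it is the allowance that counts: 0.6 kcal/mol around the barrier at M06-2X/def2-TZVP with the median added, as in eight of ten or more of these steps. This step's own sum, 18.2 kcal/mol, misses its barrier at ωB97M-V/def2-TZVP by 0.3 kcal/mol: within the allowance.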